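A: Here is the molecule. `C[CH2:3][C@@H:4]1[CH2:2][CH2:7][CH2:6][C@H:8]([CH2:9]C)[N:5]1[CH2:1]CCNC(=O)CN1CCCC1=O`

B: Start at the far end, with the pyrrolidinone ring. Its ring nitrogen carries a methylene, which leads to an amide carbonyl and then the amide nitrogen. From there a chain of methylenes runs to C1, and C1 is bonded to N5. N5 sits in the ring between C4 and C8, and each of those carbons bears an ethyl group, attached through C3 and C9.

A: The moving part is the ring C8-C6-C7-C2-C4-N5. No bond forms or breaks: this is a piperidine ring passing out of its chair.

B: What produced the numbers?

A: OrbMol v2 (a neural network potential) yielded the energies and structures.

B: Which chair is the starting point?

A: The chair is the one in which C9 on C8 is axial, C3 on C4 is axial and C1 on N5 is axial. Whether this chair is the lower of the two was not computed.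

B: And where does the ring go from there?

A: From the chair the ring goes over to a twist-boat. The step ends before the other chair, which was not computed.

B: The forecast came first, from the drawing and the motion alone.

A: The forecaster saw C4 and C8 flanking the nitrogen, with both ethyl groups on one face, pressing on each other and on the axial hydrogen on C7, and judged this chair badly strained even as the energy zero. The chain on N5 pointed to the opposite face and met only axial hydrogens on C2 and C6, so it seemed likely just to swing outward as the ring puckered. The distant amide tail was thought to play almost no part unless it folded back. An ordinary ring of this kind served as the yardstick for the climb out of the chair. Leaving the chair splayed C3 and C9 apart, so the forecaster took something off that yardstick, though only part of the relief was thought to arrive by the transition region. In the twist-boat both ethyl groups were pictured in roomier positions, which recovered most of the penalty and left the end only just above the start.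

B: Now the calculation.

A: Counting starts at the starting minimum, with gas-phase electronic energy, if nothing else is said. The path climbs over a barrier of 6.3 kcal/mol in electronic energy. The path started from a single starting conformer. The forecast of 7.0 kcal/mol for the barrier in electronic energy lay 0.7 kcal/mol too high.

B: Where does the step end?

A: Counted from the start, the final form is 1.9 kcal/mol higher in electronic energy. On end minus start in electronic energy the forecaster gave 1.0 kcal/mol, which is 0.9 kcal/mol too low.

B: What does the return cost?

A: The profile gives 4.4 kcal/mol in electronic energy for the reverse step.

B: And with thermal terms included?

A: The calculation then carries a barrier of 7.2 kcal/mol in free energy at 298 K, low modes treated after Grimme. In free energy at 298 K, end minus start is 1.9 kcal/mol.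

B: How does the geometry of the ring and of N5 read along the path?

A: The total pucker of the ring reads 0.53 Å in the transition state, against 0.54 Å in the chair and 0.70 Å in the twist-boat. The total of the bond angles around N5 goes from about 335° in the chair to 337° at the saddle point and to about 335° in the twist-boat.

B: What was the source of those energies trained on?

A: The potential imitates ωB97M-V in def2-TZVPD.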